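`Fc1ccccc1[C:6]#[N+:1][S-:5].CO[C:8]#[C:7]C`

Every member of this series starts from the same partner, the nitrile sulfide `Fc1ccccc1[C:6]#[N+:1][S-:5]`. An ortho-fluorophenyl group sits on its carbon C6, C6 is bonded to N1, and N1 is bonded to the terminal sulfur S5. The other partner is an alkyne with a methyl group on C7 and the varied group on C8. The four alkynes are `C[C:7]#[C:8]OC` for the methoxy member, `C[C:7]#[C:8]CO` for the hydroxymethyl member, `C[C:7]#[C:8]Br` for the bromo member and `C[C:7]#[C:8]SC` for the methylthio member. The methyl group on C7 stays the same in all four, and so does the aryl group on C6.

What the members share can be read off the drawn reaction, here for the methoxy member: `Fc1ccccc1[C:6]#[N+:1][S-:5].CO[C:8]#[C:7]C>>CO[c:8]1[c:6](-c2ccccc2F)[n:1][s:5][c:7]1C`. Two bonds form in the same step. C6-C8 forms and S5-C7 forms. C6-N1 and C8-C7 are the triple bonds of the starting molecules as drawn, and both are ring bonds in the product. The product is a five-membered ring with sulfur and nitrogen side by side, as in `CO[c:8]1[c:6](-c2ccccc2F)[n:1][s:5][c:7]1C`. Around that ring, S5 stands next to N1, N1 next to C6, C6 next to C8, C8 next to C7 and C7 next to S5. The other three products, `C[c:7]1[s:5][n:1][c:6](-c2ccccc2F)[c:8]1CO`, `C[c:7]1[s:5][n:1][c:6](-c2ccccc2F)[c:8]1Br` and `CS[c:8]1[c:6](-c2ccccc2F)[n:1][s:5][c:7]1C`, differ only in the group on C8.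

The varied group therefore sits directly on a reacting carbon, the one that bonds to C6. Read by the atom attached to C8, the members fall into three kinds. The methoxy and methylthio members attach a heteroatom that carries a methyl group, oxygen in the methoxy member and sulfur in the methylthio member. The bromo member attaches a single halogen atom. The hydroxymethyl member attaches a methylene carbon, and the hydroxyl group stands on that carbon.

The forecaster assumed that the group on C8 would change the barrier through the frontier orbitals of the alkyne and the polarization of its triple bond. The forecaster reasoned that the nitrile sulfide was a fairly electron-rich dipole that would be helped most by an alkyne with a low-lying empty orbital. Bromine on C8 should pull electron density inductively and should leave the triple bond accessible, so the forecaster expected that the bromo member would have the lowest barrier. The methylthio group should also lower the empty orbital through its sulfur orbitals, and the forecaster judged that this member would come next. The hydroxymethyl group should behave as a saturated alkyl substituent and should give a middling barrier. The methoxy group should donate strongly into the triple bond and should raise the empty orbital of the alkyne. The forecaster mistakenly thought that this group would polarize the alkyne in a sense suited to the connectivity; in fact the group makes C7 the nucleophilic carbon, and C7 bonds to S5, the nucleophilic end of the dipole. The forecaster judged that the mismatch of a donor alkyne with a donor-like dipole would still leave this member with the highest barrier.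

For the energies that come next, the level is ωB97M-V/def2-TZVP//B3LYP-D3(BJ)/def2-SVP in the gas phase and the energies are given in electronic energy, unless something else is named; a barrier is counted from the separated molecules.

The blind forecast that the barriers would rise in the order the bromo member, the methylthio member, the hydroxymethyl member and the methoxy member does not hold: in rising order of the barrier in electronic energy above the separated molecules at ωB97M-V/def2-TZVP//B3LYP-D3(BJ)/def2-SVP in the gas phase: the methylthio member, 10.9 kcal/mol; the bromo member, 12.2 kcal/mol, and the hydroxymethyl member, 12.2 kcal/mol, about the same; the methoxy member, 13.4 kcal/mol.

The series as a whole covers a range of 2.5 kcal/mol between the lowest and the highest value of the barrier in electronic energy above the separated molecules at ωB97M-V/def2-TZVP//B3LYP-D3(BJ)/def2-SVP in the gas phase in the series.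

For the bonding at the saddle point, the bond orders are of Wiberg's kind, in the IAO basis and the charges are IAO charges, at B3LYP-D3(BJ)/def2-SVP. The transition state is early in all four members. On average the two forming bonds stand at 18% of their change in bond order at the transition state of the methoxy member, and on average the two forming bonds stand at 19% of their change in bond order at the transition state of the hydroxymethyl member. On average the two forming bonds stand at 18% of their change in bond order at the transition state of the bromo member, and on average the two forming bonds stand at 19% of their change in bond order at the transition state of the methylthio member.

The two new bonds can also be set against each other. At the transition state of the methoxy member, C6-C8 and S5-C7 are about equally far along, and S5-C7 and C6-C8 are about equally far along at the transition state of the hydroxymethyl member. At the transition state of the bromo member, S5-C7 and C6-C8 are about equally far along, and at the transition state of the methylthio member, S5-C7 and C6-C8 are about equally far along. Expressed as a single number, the evenness of the two bonds comes to a synchronicity of 0.97 at the transition state of the methoxy member and a synchronicity of 1.00 at the transition state of the hydroxymethyl member. The remaining two stand at a synchronicity of 0.95 at the transition state of the bromo member and a synchronicity of 0.94 at the transition state of the methylthio member.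

The energy of the whole reaction is the next quantity to ask about. In rising order of the reaction energy in electronic energy between the separate, relaxed molecules of the two sides at ωB97M-V/def2-TZVP//B3LYP-D3(BJ)/def2-SVP in the gas phase: the methoxy member, -90.2 kcal/mol, and the bromo member, -89.9 kcal/mol, about the same; the hydroxymethyl member, -87.2 kcal/mol; the methylthio member, -85.1 kcal/mol.

Does the reaction energy go along with the barrier here?

Among the four members, in every pair that differs in both, the lower barrier in electronic energy above the separated molecules at ωB97M-V/def2-TZVP//B3LYP-D3(BJ)/def2-SVP in the gas phase goes with the higher reaction energy between the separate, relaxed molecules of the two sides; in one further pair the barrier differs though the reaction energy does not.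

Charges at the transition state are the next quantity. At the termini of the dipole the calculation places 0.11 e on C6 at the transition state of the methoxy member and 0.04 e on S5. Beside these stand 0.11 e on C6 at the transition state of the hydroxymethyl member and 0.03 e on S5. The same two atoms carry 0.13 e on C6 at the transition state of the bromo member and 0.03 e on S5, and then 0.13 e on C6 at the transition state of the methylthio member and 0.03 e on S5. The methyl-bearing carbon has -0.11 e on C7 at the transition state of the methoxy member and -0.03 e on C7 at the transition state of the hydroxymethyl member, and then -0.01 e on C7 at the transition state of the bromo member and -0.04 e on C7 at the transition state of the methylthio member. The carbon that bears the varied group has 0.07 e on C8 at the transition state of the methoxy member and -0.13 e on C8 at the transition state of the hydroxymethyl member. Next to these stand -0.25 e on C8 at the transition state of the bromo member and -0.27 e on C8 at the transition state of the methylthio member.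

Does the charge on C8 at the transition state go along with the barrier here?

Among the four members, in every pair that differs in both, the lower barrier in electronic energy above the separated molecules at ωB97M-V/def2-TZVP//B3LYP-D3(BJ)/def2-SVP in the gas phase goes with the more negative charge on C8 at the transition state; in one further pair the barrier differs though that charge does not.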